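Let us start with what is on the board: `CO/[CH:9]=[CH:6]/[CH:5]=[CH:8]/C.c1coc([CH:3]=[O:1])n1>>CO[C@@H:9]1[CH:6]=[CH:5][C@H:8](C)[O:1][C@H:3]1c1ncco1`. On the left we have a chain of four carbons, C9, C6, C5, C8, with a methoxy group on C9 and a methyl group on C8. Its partner is an aldehyde: C3 carries O1 and an oxazole ring. Reading across, C9-C3 forms and C8-O1 forms. C6-C5 rises to a double bond, and C9-C6, C5-C8 and C3-O1 each drop to a single bond. The product is a six-membered ring holding O1, and the path we follow is the exo one. As drawn, from left to right, this step is a hetero-Diels-Alder reaction of a diene with a heterodienophile.

What should we have in mind before any calculation? The forecaster reasoned that the methoxy and methyl groups would make the diene electron rich. It expected the oxazole ring to make C3 more electrophilic. That polarity should speed the reaction. The forecaster argued that C8 would be the strongest nucleophilic end, and that its pairing with O1 would work against the natural polarization. The forecaster concluded that the donor-acceptor help would be only partly available, and that the barrier should be raised by this mismatch. The forecaster pictured two pi bonds traded for two sigma bonds, one of them carbon to oxygen. It expected the lost conjugation of diene and aldehyde to reduce the exothermicity, and it expected the substituents on the new ring to do the same. The step should still run clearly downhill.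

Now the height of the climb. Unless something else is named, an energy here is an electronic energy at ωB97M-V/def2-TZVP on geometries from B3LYP-D3(BJ)/def2-SVP in the gas phase and a barrier is counted from the separated molecules. The calculation arrives at a 23.8 kcal/mol barrier in electronic energy above the separated molecules at ωB97M-V/def2-TZVP//B3LYP-D3(BJ)/def2-SVP in the gas phase. The blind forecast of 26.0 kcal/mol for the barrier in electronic energy above the separated molecules at ωB97M-V/def2-TZVP//B3LYP-D3(BJ)/def2-SVP in the gas phase proved 2.2 kcal/mol too high.

Where does the count start? The two partners also form a complex, a minimum of its own. Counting from it, we get a 27.2 kcal/mol barrier in electronic energy above the complex of the two partners at ωB97M-V/def2-TZVP//B3LYP-D3(BJ)/def2-SVP in the gas phase. The level that supplied the geometries has its own gap between these two zeros. Counted from the complex of the two partners the barrier in electronic energy at B3LYP-D3(BJ)/def2-SVP in the gas phase is 5.5 kcal/mol higher than counted from the separated molecules. The depth of the complex is no sharp number here: in a double-zeta basis close partners borrow each other's basis functions, and that lowers both the complex and the transition state by a few kcal/mol against the separated molecules.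

Next we hold the structures still and change the level. Keeping the structures of the saddle point and of the minima on both sides as B3LYP-D3(BJ)/def2-SVP gave them, the barrier in electronic energy above the separated molecules in the gas phase is 18.9 kcal/mol at B3LYP-D3(BJ)/def2-SVP, 28.0 kcal/mol at B3LYP/6-31G(d), 20.0 kcal/mol at PBE0-D3(BJ)/def2-TZVP, 24.6 kcal/mol at ωB97X-D/6-311+G(d,p) and 23.8 kcal/mol at ωB97M-V/def2-TZVP. Taking the shifts in turn, with B3LYP-D3(BJ)/def2-SVP as the reference, B3LYP/6-31G(d)//B3LYP-D3(BJ)/def2-SVP gives a barrier, counted from the separated molecules, that is 9.1 kcal/mol higher, in electronic energy in the gas phase. Next, with B3LYP-D3(BJ)/def2-SVP as the reference, PBE0-D3(BJ)/def2-TZVP//B3LYP-D3(BJ)/def2-SVP gives a barrier, counted from the separated molecules, that is 1.1 kcal/mol higher, in electronic energy in the gas phase. Third, with B3LYP-D3(BJ)/def2-SVP as the reference, ωB97X-D/6-311+G(d,p)//B3LYP-D3(BJ)/def2-SVP gives a barrier, counted from the separated molecules, that is 5.7 kcal/mol higher, in electronic energy in the gas phase.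

Finally we swap the medium for a continuum. Going from the gas phase to a conductor-like polarizable continuum model of acetonitrile at B3LYP-D3(BJ)/def2-SVP, in electronic energy, moves the barrier, counted from the separated molecules, by 0.5 kcal/mol: the two values count as about the same, and going from the gas phase to the SMD (solvation model based on density) continuum model of acetonitrile at B3LYP-D3(BJ)/def2-SVP, in electronic energy, moves the barrier, counted from the separated molecules, by 0.6 kcal/mol: the two values count as about the same. For the other solvent, going from the gas phase to a conductor-like polarizable continuum model of toluene at B3LYP-D3(BJ)/def2-SVP, in electronic energy, moves the barrier, counted from the separated molecules, by 0.3 kcal/mol: the two values count as about the same, and going from the gas phase to the SMD (solvation model based on density) continuum model of toluene at B3LYP-D3(BJ)/def2-SVP, in electronic energy, moves the barrier, counted from the separated molecules, by 1.0 kcal/mol: the two values count as about the same.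

Where does the step lead? The path ends with a reaction energy that comes to -19.4 kcal/mol in electronic energy between the minima at the two ends of the path at ωB97M-V/def2-TZVP//B3LYP-D3(BJ)/def2-SVP in the gas phase. We also have a reaction energy that comes to -13.0 kcal/mol in electronic energy between the minima at the two ends of the path at B3LYP-D3(BJ)/def2-SVP in the gas phase. The calculation further records a reaction energy that comes to -23.8 kcal/mol in electronic energy between the separate, relaxed molecules of the two sides at ωB97M-V/def2-TZVP//B3LYP-D3(BJ)/def2-SVP in the gas phase. The blind forecast of -18.0 kcal/mol for the reaction energy in electronic energy between the separate, relaxed molecules of the two sides at ωB97M-V/def2-TZVP//B3LYP-D3(BJ)/def2-SVP in the gas phase proved 5.8 kcal/mol too high.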